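I start with the drawing: `C(c1ccc(cc1)[N+](=O)[O-])(=O)O[C@H]1C[C@@H](O[C@@H]1CO)n1c(=O)[nH]c([c:5]([cH:4]1)F)=O.[CH3:6]>>O([C@H]1C[C@@H](O[C@@H]1CO)N1[C@H:4]([CH3:6])[C:5](F)C(NC1=O)=O)C(=O)c1ccc(cc1)[N+](=O)[O-]`. C4 carries one hydrogen and is bonded to the ring nitrogen that bears the sugar. C5 is its neighbour; it carries fluorine and is bonded to a ring carbonyl carbon. C6 is the carbon of the methyl radical. The ester group sits on the sugar. One bond forms, C4-C6, and none breaks. C4-C5 becomes a single bond. In the product C5 carries the unpaired electron.

The change drawn is an attack of a small carbon radical on a carbon of a six-membered aromatic ring.

The forecaster reasoned that a carbon-carbon sigma bond would replace a pi bond, so the step should release energy. That should mean an early transition state with a long forming bond. The forecaster expected the mildly nucleophilic methyl radical to match an electron-poor C4. The forecaster judged that loss of ring delocalisation would push the barrier up, while polar matching would pull it down.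

Next question: how long is the forming bond? The calculation shows C4-C6 of length 2.25 Å at the saddle. The forecast of 2.30 Å for C4-C6 lay 0.05 Å too long.

And the ring bond? I line up the three pictures: C4-C5 measuring 1.34 Å at the path's reactant end, C4-C5 measuring 1.36 Å at the saddle point, C4-C5 measuring 1.48 Å in the path's last minimum. For the new bond I note C4-C6 measuring 1.53 Å at the product end.

Now I need energies. The zero is the separate molecules, with gas-phase electronic energy. Both geometries and energies come from OrbMol v2 (a neural network potential).

How high is the barrier? The climb comes out as a barrier of 4.6 kcal/mol. The blind guess of 6.0 kcal/mol for the barrier ended up 1.4 kcal/mol too high. For the whole step I take a -29.5 kcal/mol reaction energy between the isolated, relaxed molecules of the two sides. The path started from one starting conformer. The potential was fitted to ωB97M-V with def2-TZVPD. The energy of the separated reactants was raised by four tenths of a kcal/mol, to agree with DFT on steps of this kind.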